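`[CH2:9]=[S+:4][O-:8].O=[N+]([O-])c1cccc([C:6]#[CH:7])c1`

Which bonds have to be made and which broken among C9, S4, O8, C6 and C7? The reaction as drawn is `[CH2:9]=[S+:4][O-:8].O=[N+]([O-])c1cccc([C:6]#[CH:7])c1>>O=[N+]([O-])c1cccc([C:6]2=[CH:7][O:8][S:4][CH2:9]2)c1`.

As drawn, from left to right, this step is a 1,3-dipolar cycloaddition of a sulfine (a thiocarbonyl oxide) to an alkyne.

What are the two molecules on the left? One is the sulfine, a chain of three atoms: C9 is a methylene end double-bonded to S4, S4 bears a formal positive charge, and O8 bears a formal negative charge. The other is a terminal alkyne with C6 triple-bonded to C7. C7 bears a hydrogen; C6 bears a benzene ring, and a nitro group stands meta to C6 on that ring.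

What stands on the right? One molecule, with a five-membered ring made up of C6, C7, O8, S4 and C9. The formal charges on S4 and O8 are gone.

Which bonds are new? C9-C6 forms and O8-C7 forms.

Which end of the alkyne bonds to which end of the sulfine? The methylene carbon C9 bonds to C6, the alkyne carbon with the aryl group. O8 bonds to C7, the alkyne carbon with the hydrogen.

Which drawn bonds change? No bonded pair of atoms comes apart as drawn. C9-S4 drops to a single bond, and C6-C7 drops to a double bond.

The class is one in which two molecules become one; both reaction energies are differences between the separate, relaxed molecules of the two sides, product side less reactant side; the level is B3LYP-D3(BJ)/def2-SVP in the gas phase, for geometries and harmonic frequencies too.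

This step has an electronic reaction energy of -66.6 kcal/mol; with zero-point energy it stands at -61.6 kcal/mol: a correction of +5.0 kcal/mol.

The correction is a change in zero-point energy, the energy that every vibration keeps even at absolute zero: where two molecules join, part of their translation and rotation turns into new vibrations, which add to the product side's zero-point energy.

Taking every class together, over 22,029 computed steps in which two molecules become one, none larger than 28 non-hydrogen atoms, +4.5 kcal/mol is the median correction, and from +3.4 kcal/mol to +5.6 kcal/mol lie four in five; a step of an unknown class can go by this: add 4.5 kcal/mol to its electronic reaction energy, give or take 1.1 kcal/mol. That count is mostly of cycloadditions, though, and a whole class of any kind can lie outside its margin.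

In this class by itself 679 steps are counted: a median correction of +4.3 kcal/mol, with four in five from +3.8 kcal/mol to +4.8 kcal/mol; the step told here stands over that range.

To estimate the reaction energy with zero-point energy of a further step of this class, add 4.3 kcal/mol to its electronic reaction energy and allow 0.5 kcal/mol (how far that range reaches from its median); a margin here is on the correction alone, not on the reaction energy's own accuracy.

This step by the coarser rule: -62.1 kcal/mol, against -61.6 kcal/mol from the calculation, a gap of 0.5 kcal/mol, inside that rule's margin of 1.1 kcal/mol.

Worked with the class's median, -66.6 kcal/mol plus 4.3 kcal/mol comes to -62.3 kcal/mol, 0.7 kcal/mol from the computed -61.6 kcal/mol, outside the class's margin of 0.5 kcal/mol; here the coarser rule comes nearer. The def2-SVP basis is too small for the bonds of oxidised sulfur. On the same geometries the more reliable ωB97M-V/def2-TZVP gives this step an electronic reaction energy of -52.2 kcal/mol.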